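`C=C/[CH:8]=[N+:4](/C)[CH2-:2].COC[C:5]#[CH:6]>>C=C[C@@H:8]1[N:4](C)[CH2:2][CH:6]=[C:5]1COC`

`C/[N+:4]([CH2-:2])=[CH:8]/[C:7](C)=O.COC[C:5]#[CH:6]>>COC[C:5]1=[CH:6][CH2:2][N:4](C)[C@H:8]1[C:7](C)=O`

Taken from left to right as drawn, each of the two reactions is a 1,3-dipolar cycloaddition of an azomethine ylide to an alkyne.

Same in the vinyl member and the acetyl member: the alkyne on the left, with its terminal C6 and with C5 carrying the methoxymethyl group, and the ylide core, the methylene end C2 on N4 and N4 double-bonded to C8. Left-hand side of each reaction: these two separate molecules, the ylide with a plus charge drawn on N4 and a minus charge on C2. Right-hand side of each: one molecule, a five-membered ring of N4, C2, C6, C5 and C8. The ring comes from two new bonds, the same pair in both reactions: C8-C5 forms and C2-C6 forms. Of the bonds on the left, C5-C6 drops to a double bond and C8-N4 drops to a single bond; the two formal charges are gone on the right, and no bonded pair of atoms is separated outright. The one change between the reactions is the group on C8: a vinyl group in the vinyl member, an acetyl group in the acetyl member, bonded through its carbonyl carbon C7. C8 is an atom whose bonds change, so the group sits right on one, on both sides: on the left on a carbon of the carbon-nitrogen double bond, on the right on a ring carbon next to N4 and C5.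

Two reaction energies within 1.0 kcal/mol of each other are too close to call; otherwise the more negative one is named as the lower; both reaction energies are defined alike: the difference between the separate, relaxed molecules of the two sides, with the left-hand side subtracted; only the level changes; the reaction energies stay electronic and in the gas phase; reactants and products keep the structures optimised at B3LYP-D3(BJ)/def2-SVP, at whichever level their energy is computed.

The reaction energies at B3LYP-D3(BJ)/def2-SVP are -79.9 kcal/mol (the vinyl member) and -70.8 kcal/mol (the acetyl member): the vinyl member is lower in reaction energy by 9.1 kcal/mol.

The vinyl member has a reaction energy of -71.2 kcal/mol at B3LYP-D3(BJ)/def2-TZVP, the acetyl member one of -62.9 kcal/mol, so that the vinyl member lies 8.3 kcal/mol lower.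

On paper, the acetyl member's reaction forwards and the vinyl member's backwards add up to an exchange, whose energy is the acetyl member's reaction energy less the vinyl member's.

The shifts from B3LYP-D3(BJ)/def2-SVP to B3LYP-D3(BJ)/def2-TZVP are +8.7 kcal/mol (the vinyl member) and +7.9 kcal/mol (the acetyl member); the difference was +9.1 kcal/mol and becomes +8.3 kcal/mol: a change of 0.8 kcal/mol.

Within the class (876 counted pairs from 582 reactions), this change of level shifts a reaction energy by 7.4 kcal/mol and the difference within a pair by 0.4 kcal/mol, median sizes; in eight pairs out of ten the difference changes by at most 0.9 kcal/mol; 763 pairs can be ranked at B3LYP-D3(BJ)/def2-SVP, and at B3LYP-D3(BJ)/def2-TZVP the ranking is unchanged in 738, reversed in none and lost, as too close, in 25; this pair is one of the pairs counted for the class.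

If a further pair from the class is to be judged, take the difference at B3LYP-D3(BJ)/def2-TZVP to be its value at B3LYP-D3(BJ)/def2-SVP: within 0.9 kcal/mol of that value eight times out of ten; the ranking is kept in 738 of 763 ranked pairs; single reaction energies are shifted at least twice as much, 7.4 kcal/mol against 0.4 kcal/mol in the median; what is measured is the change of level, not the error of either level.

This pair: a change of 0.8 kcal/mol in the difference, within the 0.9 kcal/mol that covers eight pairs in ten; at B3LYP-D3(BJ)/def2-SVP as at B3LYP-D3(BJ)/def2-TZVP, the lower reaction energy belongs to the vinyl member.

How often such an estimate holds was counted on some computed cases of the class; for further cases it may hold less often.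

With the geometries unchanged, a better level, ωB97M-V/def2-TZVP, gives reaction energies of -83.5 kcal/mol for the vinyl member and -73.2 kcal/mol for the acetyl member.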